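The bonds to be made and broken stand in the drawn reaction: `C[C:6](=O)[N+:2](C)([O-:7])[CH:4](C)C>>C[C:6](=O)[N:2](C)[O:7][CH:4](C)C`. In this step a carbon-oxygen bond forms and a carbon-nitrogen bond breaks; the steps of its class, steps that start from one molecule, taken from a public data set and computed anew, all share this pattern of bonds between the same elements. Membership goes by the changing bonds and by which of them share an atom, not by what else the molecule bears; the largest member has 10 non-hydrogen atoms. C4-O7 is the bond to be made and C4-N2 the bond to be broken, and both belong to C4, the methine carbon of an isopropyl group. That carbon bears two methyl groups and one hydrogen, and in the reactant its remaining bond runs to N2. The reactant is one neutral molecule with two formal charges on neighbouring atoms: a positive charge on N2 and a negative charge on O7. N2 is a nitrogen with four bonds, to O7, to C4, to a methyl group and to C6, the carbonyl carbon of an acetyl group. O7 is a terminal oxygen with N2 as its one bonded neighbour. C4 and O7 have N2 as a common neighbour, which places the two ends of the new bond one atom apart. In the product C4-O7 is a new single bond and the formal charges are gone: O7 now links N2 to C4, N2 is a neutral nitrogen with three bonds, and C4 is attached to oxygen in place of nitrogen. Electronic energies in the gas phase, barriers from the minimum at the reactant end of the path; both levels on geometries from B3LYP-D3(BJ)/def2-SVP. From M06-2X/def2-TZVP to ωB97M-V/def2-TZVP this step's barrier goes from 54.5 kcal/mol to 51.6 kcal/mol: by -2.9 kcal/mol. Among the 145 steps of its class computed alike the median move is -2.1 kcal/mol; between -3.2 kcal/mol and +0.1 kcal/mol lie eight of ten: this step lies inside that span. Here the allowance outweighs the class's median move, -2.1 kcal/mol; for a next step computed alike expect the barrier at ωB97M-V/def2-TZVP within 2.2 kcal/mol of its barrier at M06-2X/def2-TZVP plus the class's median: the sum lay that near in eight of ten or more of the steps counted. With nothing added this step's barrier at M06-2X/def2-TZVP lies 2.9 kcal/mol from the one at ωB97M-V/def2-TZVP; the class's median brings it to 52.4 kcal/mol, which is 0.8 kcal/mol off: within the allowance. This step belongs to the 145 steps counted.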